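Which bonds are new on the product side of `Cl[C:1]#[N+:7][N-:8]c1ccccc1.c1cc([C:5]#[CH:3])ccn1>>Cl[c:1]1[n:7][n:8](-c2ccccc2)[cH:3][c:5]1-c1ccncc1`, which are gone, and what stands on the atoms that react?

On `Cl[C:1]#[N+:7][N-:8]c1ccccc1`, a chlorine atom sits on C1 and a phenyl ring sits on N8, with N7 between them and carrying no group of its own. On `[CH:3]#[C:5]c1ccncc1`, a pyridine ring sits on C5, joined through the ring carbon opposite the ring nitrogen, and a hydrogen sits on C3.

As drawn, from left to right, this step is a 1,3-dipolar cycloaddition of a nitrile imine to an alkyne.

The nitrile imine is an open chain of three heavy atoms: C1 is joined to N7 by a triple bond, N7 bears a formal positive charge and N8 a formal negative charge. In the alkyne, C5 and C3 share a triple bond, and C3 is the terminal carbon. The product side holds one molecule, `Cl[c:1]1[n:7][n:8](-c2ccccc2)[cH:3][c:5]1-c1ccncc1`, a pyrazole with no formal charges. Its ring holds five atoms, in the sequence C1, N7, N8, C3, C5.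

Two bonds are new. C1-C5 forms between the carbon of the nitrile imine and the inner carbon of the alkyne, and the chlorine atom and the pyridine ring now stand on neighbouring ring atoms. N8-C3 forms between the nitrogen end of the chain and the terminal carbon of the alkyne, and the phenyl ring now has the carbon with its hydrogen as a neighbour. No bond between two atoms is gone outright. C1-N7 and C5-C3, each triple on the reactant side, are ring bonds in the product, and each is drawn as a double bond when the ring is written with alternating bonds.

The geometries come from B3LYP-D3(BJ)/def2-SVP and stay the same at both levels; electronic energies in the gas phase are used throughout; each reaction energy is taken between the separate, relaxed molecules of the two sides.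

This step's reaction energy reads -105.5 kcal/mol at B3LYP/def2-SVP and -113.5 kcal/mol at B3LYP-D3(BJ)/def2-SVP; the shift is -8.0 kcal/mol.

Over 384 counted steps of this class, the shift has its median at -7.7 kcal/mol; -9.7 kcal/mol to -5.3 kcal/mol holds eight of ten; among those counted, this step lies inside that span.

As to a further step of the class, take 7.7 kcal/mol off the value at B3LYP/def2-SVP, and the result estimates its reaction energy at B3LYP-D3(BJ)/def2-SVP; the margin is 2.4 kcal/mol (how far the span above reaches from its median); such a margin covers the move from one level to the other and says nothing of the error left at the second.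

Applied to this step, the rule turns -105.5 kcal/mol into -113.2 kcal/mol (less 7.7 kcal/mol); the calculation at B3LYP-D3(BJ)/def2-SVP has -113.5 kcal/mol, a gap of 0.3 kcal/mol, inside the margin.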